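The drawing to start from is `O=C1CC[N+:7](=[CH2:8])[N-:5]1.C=CC[CH:3]=[CH2:4]>>C=CC[C@H:3]1[CH2:8][N:7]2CCC(=O)[N:5]2[CH2:4]1`. In the left-hand molecule, N7 carries the formal plus charge and C8 is a methylene end double-bonded to it, while N5 carries the formal minus charge and sits next to the ring's carbonyl carbon. That ring has five atoms. In the other molecule, C4 is a terminal methylene and C3 carries the allyl group, whose own double bond stands apart from the reacting atoms and comes through unchanged in the product. The step drawn here, read from left to right, is a 1,3-dipolar cycloaddition of an azomethine imine to an alkene.

Reading one side against the other, C8-C3 forms and N5-C4 forms. C8-N7 drops to a single bond, and C3-C4 drops to a single bond. The product holds a new five-membered ring of C3, C8, N7, N5 and C4, which shares both nitrogens with the old ring.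

The saddle point between the two sides has the endo shape, and it and the minima on both sides were optimised at B3LYP-D3(BJ)/def2-SVP. Every other level is a single point on those structures. How high is the barrier at each level, and how far does the number differ from the starting level? What does each level give for the whole reaction?

The setting, unless another is named: electronic energy, B3LYP-D3(BJ)/def2-SVP, the gas phase, with a barrier measured from the separated molecules. For a chemist sizing up this step, the opening figure is a 6.2 kcal/mol barrier at B3LYP-D3(BJ)/def2-SVP in the gas phase, in electronic energy, above the separated molecules. The whole step comes out with a -43.6 kcal/mol reaction energy at B3LYP-D3(BJ)/def2-SVP in the gas phase, in electronic energy, between the separate, relaxed molecules of the two sides.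

Start with the level that keeps the basis set: the calculation has a 16.0 kcal/mol barrier at B3LYP/def2-SVP//B3LYP-D3(BJ)/def2-SVP in the gas phase, in electronic energy, above the separated molecules. For the whole step there stands a -36.5 kcal/mol reaction energy at B3LYP/def2-SVP//B3LYP-D3(BJ)/def2-SVP in the gas phase, in electronic energy, between the separate, relaxed molecules of the two sides. In electronic energy in the gas phase, the change from B3LYP-D3(BJ)/def2-SVP to B3LYP/def2-SVP//B3LYP-D3(BJ)/def2-SVP raises the barrier, counted from the separated molecules, by 9.8 kcal/mol.

Swapping only the basis set of that level brings a 15.4 kcal/mol barrier at B3LYP/6-31G(d)//B3LYP-D3(BJ)/def2-SVP in the gas phase, in electronic energy, above the separated molecules. The reaction side shows a -35.8 kcal/mol reaction energy at B3LYP/6-31G(d)//B3LYP-D3(BJ)/def2-SVP in the gas phase, in electronic energy, between the separate, relaxed molecules of the two sides. In electronic energy in the gas phase, the change from B3LYP-D3(BJ)/def2-SVP to B3LYP/6-31G(d)//B3LYP-D3(BJ)/def2-SVP raises the barrier, counted from the separated molecules, by 9.2 kcal/mol.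

That basis set also serves the next level, where the calculation places a 7.3 kcal/mol barrier at M06-2X/6-31G(d)//B3LYP-D3(BJ)/def2-SVP in the gas phase, in electronic energy, above the separated molecules. On the reaction side stands a -49.5 kcal/mol reaction energy at M06-2X/6-31G(d)//B3LYP-D3(BJ)/def2-SVP in the gas phase, in electronic energy, between the separate, relaxed molecules of the two sides. In electronic energy in the gas phase, the change from B3LYP-D3(BJ)/def2-SVP to M06-2X/6-31G(d)//B3LYP-D3(BJ)/def2-SVP raises the barrier, counted from the separated molecules, by 1.1 kcal/mol.

Two levels remain, and they share one basis set. Taking them in turn, the calculation arrives at an 8.5 kcal/mol barrier at PBE0-D3(BJ)/def2-TZVP//B3LYP-D3(BJ)/def2-SVP in the gas phase, in electronic energy, above the separated molecules. For the whole step there is a -45.8 kcal/mol reaction energy at PBE0-D3(BJ)/def2-TZVP//B3LYP-D3(BJ)/def2-SVP in the gas phase, in electronic energy, between the separate, relaxed molecules of the two sides. In electronic energy in the gas phase, the change from B3LYP-D3(BJ)/def2-SVP to PBE0-D3(BJ)/def2-TZVP//B3LYP-D3(BJ)/def2-SVP raises the barrier, counted from the separated molecules, by 2.3 kcal/mol.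

The last level brings a 12.3 kcal/mol barrier at ωB97X-D/def2-TZVP//B3LYP-D3(BJ)/def2-SVP in the gas phase, in electronic energy, above the separated molecules. Beside it stands a -44.5 kcal/mol reaction energy at ωB97X-D/def2-TZVP//B3LYP-D3(BJ)/def2-SVP in the gas phase, in electronic energy, between the separate, relaxed molecules of the two sides. In electronic energy in the gas phase, the change from B3LYP-D3(BJ)/def2-SVP to ωB97X-D/def2-TZVP//B3LYP-D3(BJ)/def2-SVP raises the barrier, counted from the separated molecules, by 6.1 kcal/mol.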